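Take `C[N+:8]([B-:2](F)(F)[CH2:7][C:1](c1ccco1)=[CH2:3])=[CH2:9]>>C[N:8]([B:2](F)F)[CH2:9][CH2:3][C:1](c1ccco1)=[CH2:7]`. C3-C9 has to form and C7-B2 has to break. What does that ask of the atoms around them? C3 is the methylene end of the carbon-carbon double bond and is bonded to C1. C9 is the methylene carbon double-bonded to N8, which carries the formal plus charge. C7 links C1 to B2, which carries the formal minus charge. Reading the product against the reactant, C1-C7 rises to a double bond, C3-C1 drops to a single bond, and N8-C9 drops to a single bond.

This member has a 2-furyl group on C1. The other member, `[CH2:3]=[C:1]([CH2:7][B-:2](F)(F)[N+:8](=[CH2:9])C)c1ccccc1F`, has a 2-fluorophenyl group there and differs in nothing else. C1 itself neither gains nor loses a bond to a new partner, but its neighbours C3 and C7 do, and the varied group sits next to both of them.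

Three things are open. Does the swap touch the barrier? Does it touch the balance between C3-C9 and C7-B2 at the transition state? Does it touch where the step ends?

Before any barrier can be compared, the terms have to be fixed: energies are given in electronic energy at ωB97M-V/def2-TZVP//B3LYP-D3(BJ)/def2-SVP in the gas phase and a barrier is counted from the reactant at its lowest located minimum, unless something else is named. In the calculation, from the 2-furyl member to the 2-fluorophenyl member the barrier in electronic energy above the reactant at its lowest located minimum at ωB97M-V/def2-TZVP//B3LYP-D3(BJ)/def2-SVP in the gas phase goes up by 2.4 kcal/mol, from 7.0 kcal/mol to 9.4 kcal/mol.

What do the two saddle points look like? Each holds a ring of six reacting atoms, chair in shape. Progress along a bond needs a measure as well: the bond orders are of Wiberg's kind, in the IAO basis, at B3LYP-D3(BJ)/def2-SVP. Where on the path do the saddle points stand? Computed along the path, the transition state is early in both members.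

With the 2-furyl group on C1, which has moved on, C3-C9 or C7-B2? At the transition state of the 2-furyl member, C3-C9 is further along than C7-B2. And with the 2-fluorophenyl group on C1? C3-C9 is further along than C7-B2 at the transition state of the 2-fluorophenyl member. What of the distances themselves, and of how evenly the two bonds change? The two members are about the same in the C3-C9 distance, the C7-B2 distance, the mean share of their change in bond order that the two forming and breaking bonds have made and the synchronicity, all at the transition state.

Where does the step end, once the group on C1 has been swapped? The calculation finds that the reaction energy in electronic energy between the reactant and the product, each at its lowest located minimum at ωB97M-V/def2-TZVP//B3LYP-D3(BJ)/def2-SVP in the gas phase for the 2-furyl member, -24.0 kcal/mol, and that for the 2-fluorophenyl member, -24.4 kcal/mol, are about the same.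

Does the method touch the barriers? Computed with the method that gave the geometries, the barrier in electronic energy above the reactant at its lowest located minimum at B3LYP-D3(BJ)/def2-SVP in the gas phase for the 2-fluorophenyl member, 4.8 kcal/mol, is higher than that for the 2-furyl member, 3.3 kcal/mol.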